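In `Fc1cccc([C@H:4]2[CH:3]=[CH:9][CH2:6]2)c1` the fluorophenyl group and one hydrogen sit on C4, with the fluorine meta to the ring bond at C4. C4 has two neighbours in the four-membered ring, C3 and C6. C6 is a methylene carbon with two hydrogens. C3 and C9 share the ring double bond and carry one hydrogen each.

What must change in the bonds? C4-C6 breaks, C4-C3 rises to a double bond, C9-C6 rises to a double bond and C3-C9 drops to a single bond. The ring is gone in both products, and C4, C3, C9 and C6 form an open chain with the aryl group on one end and a methylene on the other. The two paths therefore make and break the same bonds, and each goes by the name of its product. The Z-alkene path ends in `[CH2:6]=[CH:9]/[CH:3]=[CH:4]\c1cccc(F)c1` and the E-alkene path ends in `[CH2:6]=[CH:9]/[CH:3]=[CH:4]/c1cccc(F)c1`. These two products differ in the geometry of the alkene between C4 and C3.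

From the structures alone, which way should the ring open? The forecaster reasoned that the ring would open by conrotation. It reasoned that the aryl group on C4 would turn either outward or inward. Outward rotation would give the E-alkene and inward rotation would give the Z-alkene. The forecaster pictured the aryl group as a large, flat substituent. The forecaster expected that an inward-turning group would pass close to the hydrogens on C6. It expected that this group would also end up near the terminal methylene in the product. The forecaster thought that the electronic effects of the aryl group would be too weak to reverse this preference. The forecaster expected that the Z-alkene path would carry the higher barrier. It guessed a definite size for the gap by which the E-alkene path would lie below the other.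

Unless something else is named, an energy here is an electronic energy at ωB97M-V/def2-TZVP on geometries from B3LYP-D3(BJ)/def2-SVP in the gas phase, and a barrier is counted from the reactant at its lowest located minimum. As to the direction, the blind forecast that the E-alkene path would have the lower barrier holds: the barrier in electronic energy above the reactant at its lowest located minimum at ωB97M-V/def2-TZVP//B3LYP-D3(BJ)/def2-SVP in the gas phase on the Z-alkene path, 39.7 kcal/mol, is higher than that on the E-alkene path, 31.6 kcal/mol.

The blind forecast of 6.0 kcal/mol for the gap by which the E-alkene path would lie below the other, both barriers taken in electronic energy above the reactant at its lowest located minimum at ωB97M-V/def2-TZVP//B3LYP-D3(BJ)/def2-SVP in the gas phase, came out 2.1 kcal/mol too small.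

Set side by side in the calculation, the barrier in electronic energy above the reactant at its lowest located minimum at ωB97M-V/def2-TZVP//B3LYP-D3(BJ)/def2-SVP in the gas phase of the E-alkene path lies 8.1 kcal/mol below that of the Z-alkene path. Of the two, the E-alkene path is favoured over the Z-alkene path, of the paths computed.

What sets the two saddle points apart? The breaking bond and its two end atoms are the places to look. For reading them, the charges are IAO charges and the bond orders are of Wiberg's kind, in the IAO basis, at B3LYP-D3(BJ)/def2-SVP. The transition state is central in both paths. In the optimised structures, C4-C6 at the Z-alkene transition state, 2.20 Å, is longer than that bond at the E-alkene transition state, 2.15 Å. At the ends of that bond, the two paths are about the same in the charge on C4 and the charge on C6, all at the transition state.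

The product side of each path remains to be looked at, with the open diene set against the ring. The reaction energy in electronic energy between the separate, relaxed molecules of the two sides at ωB97M-V/def2-TZVP//B3LYP-D3(BJ)/def2-SVP in the gas phase on the E-alkene path, -11.6 kcal/mol, is lower than that on the Z-alkene path, -9.2 kcal/mol.

A second pair of barriers comes from the method used for the geometries. The barrier in electronic energy above the reactant at its lowest located minimum at B3LYP-D3(BJ)/def2-SVP in the gas phase on the E-alkene path, 27.6 kcal/mol, is lower than that on the Z-alkene path, 35.6 kcal/mol.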